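A: Start with what is drawn. The reactant is `C[C:5](O)([OH:8])[C:1]1=[CH:2][CH:7]1C`. It holds a ring of three carbons, C1, C2 and C7, with the double bond between C1 and C2. C7 carries a methyl group and one hydrogen. C1 carries the carbon C5, and C5 bears a methyl group and two hydroxyl groups. One of these hydroxyl groups is O8 with H8.

B: And the products?

A: Two molecules, `C[C:5](O)=[O:8]` and `C[CH2:7][C:1]#[CH:2]`. Reading the labels across, H8 leaves O8 and ends up on C7. In terms of bonds, H8-O8 breaks and C7-H8 forms. The link C1-C5 breaks, which separates the two products. In the ring, C7-C2 breaks, so the small ring opens.

B: What is left for the two remaining bonds?

A: C5-O8 rises to a double bond, which gives the acid group. C1-C2 is drawn double in the reactant and triple in the product, with C2 as the terminal carbon.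

B: Count the atoms that take part for me.

A: C7, H8, O8, C5, C1 and C2. At the transition state the reacting atoms form a ring of six atoms.

B: Then here are my questions. Where on the path does the transition state lie? How high is it? Do the four bonds that form or break change as one group, or does one of them trail?

A: Two conventions are needed for that. For the bonds, charges are IAO charges and bond orders are Wiberg bond orders in the IAO basis. For the energies, barriers are counted from the minimum at the reactant end of the path; unless something else is named they are given in electronic energy, in the gas phase, at B3LYP-D3(BJ)/def2-SVP.

B: Take a point near the reactant end of the stretch. Look at the distance between H8 and C7, and at the ring bond.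

A: In the calculation, 2% into the stretch of the path in which the bonds change, the electronic energy at B3LYP-D3(BJ)/def2-SVP in the gas phase stands at 18.8 kcal/mol above the minimum at the reactant end of the path; C7-H8 is 2.07 Å long (bond order 0.03), H8-O8 is 0.97 Å long (0.83), C1-C5 is 1.49 Å long (0.94), C7-C2 is 1.78 Å long (0.86).

B: Now go to the region of the top. What I want to see there is where H8 stands between O8 and C7, and what remains of C1-C5.

A: As for the top itself, the transition state comes at 49% of the stretch of the path in which the bonds change. Just past it, 51% into the stretch of the path in which the bonds change, the electronic energy at B3LYP-D3(BJ)/def2-SVP in the gas phase stands at 52.8 kcal/mol above the minimum at the reactant end of the path; C7-H8 is 1.29 Å long (bond order 0.54), H8-O8 is 1.33 Å long (0.35), C1-C5 is 1.65 Å long (0.73), C7-C2 is 2.25 Å long (0.35).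

B: That shows the atoms at one place. What about the sequence over the whole path, for the bond that joins the two products?

A: Against the ring bond, along the path C7-C2 changes before C1-C5. Against the hydrogen on its way, along the path C1-C5 lags behind C7-H8.

B: Is there any plateau or second phase in the bond changes?

A: The computed path says that along the path the bonds change in one stage.

B: And the height?

A: The path's own summit corresponds to a barrier in electronic energy above the minimum at the reactant end of the path at B3LYP-D3(BJ)/def2-SVP in the gas phase that comes to 53.0 kcal/mol.

B: Is there a second level on the same geometries?

A: Yes, single points there yield a barrier in electronic energy above the minimum at the reactant end of the path at ωB97M-V/def2-TZVP//B3LYP-D3(BJ)/def2-SVP in the gas phase that comes to 59.0 kcal/mol.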